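What happens to the atoms in `CN(C)C(=O)[N-:9]/[N+:4](C)=[N:1]/C.[CH:2]#[CH:7]>>CN(C)C(=O)[N:9]1[N:4](C)[N:1](C)[CH:2]=[CH:7]1`, and what barrier does this step have?

The azimine `CN(C)C(=O)[N-:9]/[N+:4](C)=[N:1]/C` contains a chain of three nitrogens. Its end atom N9 carries the formal negative charge and a dimethylcarbamoyl group, whose carbonyl carbon is bonded directly to N9. The central atom N4 carries the formal positive charge and a methyl group. The other end atom, N1, also carries a methyl group and is joined to N4 by a double bond as drawn, while N9 is joined to N4 by a single bond. In the partner, ethyne `[CH:2]#[CH:7]`, the reacting carbons C2 and C7 are linked by a triple bond and each carries one hydrogen. As drawn, from left to right, this step is a 1,3-dipolar cycloaddition of an azimine to an alkyne.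

The two end atoms of the nitrogen chain take up the alkyne. N1-C2 forms as a new bond, and N9-C7 forms as a new bond. Two bonds form and none breaks. N1-N4 drops to a single bond, and C2-C7 drops from a triple to a double bond. The dimethylcarbamoyl group keeps all its bonds, and the methyl groups on N1 and N4 stay attached. At the saddle point the reacting atoms N1, C2, C7, N9 and N4 form a ring of five atoms. The product `CN(C)C(=O)[N:9]1[CH:7]=[CH:2][N:1](C)[N:4]1C` is a neutral five-membered ring of three nitrogens and two carbons, with no formal charges; N9 now bears C7, and N1 now bears C2, while C2 and C7 each keep one hydrogen across their double bond.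

On geometries from B3LYP-D3(BJ)/def2-SVP throughout: electronic energies in the gas phase, with barriers from the separated molecules. This step's barrier is 9.7 kcal/mol at B3LYP-D3(BJ)/def2-SVP and 15.1 kcal/mol at ωB97M-V/def2-TZVP: it moves by +5.4 kcal/mol. Its class, 255 steps computed alike, has a median of +6.0 kcal/mol for that change, with eight of ten from +3.8 kcal/mol to +7.3 kcal/mol: this step lies inside that span. What to allow for on a next step of this class computed alike: 2.2 kcal/mol around the barrier at B3LYP-D3(BJ)/def2-SVP with the class's median added, as in eight of ten or more of these steps. On this step itself 9.7 kcal/mol with the median added gives 15.7 kcal/mol, 0.6 kcal/mol from the 15.1 kcal/mol at ωB97M-V/def2-TZVP: within that allowance.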